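Let us put on the board what the forecaster could see, and what not. It had the two drawn structures, the reactant `C1O[C@H]2[C@H]3O[C@@H]1[C@H]32` and the product `C1[C@@H]2O[C@@H]3[C@H]1[C@@H]3O2`, the list of bonds that change, and the method to be used. It had no number from the calculation. With labels on the reacting atoms the step is `O1[C@H]2[C@@H]3[C@H]2[C@@H:6]([O:7]3)[CH2:8]1>>O1[C@H]2[C@@H]3[C@H]2[CH2:6][C@H:8]1[O:7]3`.

We read the drawing for ourselves. C6 and C8 are neighbours in a cage of fused rings. O7 sits on C6 and H8 sits on C8. In the product they have traded places: O7-C6 breaks and C8-O7 forms, C8-H8 breaks and C6-H8 forms. C8 also carries the other ring oxygen, and C6 is bonded to a carbon of the three-membered ring. The reacting atoms C6, O7, C8 and H8 close a ring of four atoms at the transition state.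

Now the reasoning from the structures alone. The forecaster pictured an exchange in which oxygen and hydrogen would both bridge the two carbons in a four-centre arrangement. It reasoned that a bridging hydrogen would be electronically awkward in a neutral closed-shell molecule, so the barrier should be very high. The forecaster thought that the three-membered ring could steady positive character at C6 and that the ring oxygen could do the same at C8. It reasoned that these two aids would pull against one another, and that the cage would limit the motion of the bridging atoms. The forecaster judged the two ends of the step to be about equal in energy, so the transition state should sit in the middle of the path. From that it expected H8 to stand almost evenly between the two carbons, with stretched C8-H8 and O7-C6 bonds.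

We turn to the optimised geometry, starting with the hydrogen. The bond it leaves begins as C8-H8 at 1.11 Å at the reactant end of the path, and the saddle point has C8-H8 at 1.41 Å at the transition state. On this distance, the forecast of 1.35 Å for C8-H8 is 0.06 Å shorter than the calculated value and counts as a hit. On the other side of H8 we find C6-H8 at 1.45 Å.

Then the oxygen. Its old bond starts as O7-C6 at 1.46 Å at the reactant end of the path, and at the top of the path the structure shows O7-C6 at 2.16 Å at the transition state. The forecast of 1.95 Å for O7-C6 is 0.21 Å shorter than the calculated value. The new bond of the oxygen appears as C8-O7 at 2.57 Å.

How far has each bond come? A word on definitions: charges are IAO charges and bond orders are Wiberg bond orders in the IAO basis, at B3LYP-D3(BJ)/def2-SVP. For the oxygen, O7-C6 stands at 78% of its change in bond order at the transition state, while C8-O7 stands at 3% of its change in bond order. For the hydrogen, C8-H8 stands at 56% of its change in bond order and C6-H8 stands at 40% of its change in bond order. Over the set, on average the four forming and breaking bonds stand at 44% of their change in bond order. As to where the saddle point lies, the blind forecast that the transition state would be central holds: the transition state is central.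

The height remains, and we fix our convention for it: unless something else is named, an energy here is an electronic energy at ωB97M-V/def2-TZVP on geometries from B3LYP-D3(BJ)/def2-SVP in the gas phase, and a barrier is counted from the minimum at the reactant end of the path. The climb comes out as a barrier of 66.3 kcal/mol in electronic energy above the minimum at the reactant end of the path at ωB97M-V/def2-TZVP//B3LYP-D3(BJ)/def2-SVP in the gas phase. For this height, the blind forecast of 65.0 kcal/mol for the barrier in electronic energy above the minimum at the reactant end of the path at ωB97M-V/def2-TZVP//B3LYP-D3(BJ)/def2-SVP in the gas phase lies 1.3 kcal/mol under the calculated value and counts as a hit.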